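`CO[C@@:6]1(c2ccco2)[CH:1]=[CH:9][C:4]1=O`

The bonds to be made and broken lie among C1, C4, C6 and C9, in this reaction: `CO[C@@:6]1(c2ccco2)[CH:1]=[CH:9][C:4]1=O>>CO/[C:6](c1ccco1)=[CH:1]/[CH:9]=[C:4]=O`. The step drawn here, read from left to right, is an electrocyclic ring opening of a cyclobutenone to a vinylketene.

What is the starting molecule? Four carbons make up its ring. Walk round it: C6, C1, C9, C4, and back to C6. C4 carries the carbonyl oxygen and no hydrogen. C1 and C9 each carry one hydrogen and share the carbon-carbon double bond of the ring.

What sits on C6? Beyond its two ring bonds it has a methoxy group, attached through the oxygen, and a furan ring, attached through the carbon next to the furan oxygen. With C1 and C4 that makes four different neighbours, and C6 is drawn as a stereocentre with a defined configuration.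

Which bond breaks? C4-C6 breaks, the ring bond between the carbonyl carbon and the carbon with the two groups. You will find no other bond that breaks, and no bond forms between atoms that were unlinked in the reactant. The other three bonds on your list stay in place and change their order. C4-C9 rises to a double bond. C1-C6 rises to a double bond. C9-C1 drops to a single bond. The methoxy group and the furan ring hold none of the changing bonds.

What does the product have that the reactant lacks? It has an open chain in place of the ring, and C4 has two double bonds, one to C9 and one to its oxygen. C6 now bears its methoxy group, its furan ring and a double bond to C1, and its stereocentre is gone.

B3LYP-D3(BJ)/def2-SVP, gas phase, for energies, geometries and harmonic frequencies alike; in this class one molecule passes through the saddle point, and both barriers count from the minimum at the reactant end of the path. The energy that vibrations keep at absolute zero, the zero-point energy, differs between starting point and saddle point: that difference is added. 20.3 kcal/mol in electronic energy, 18.6 kcal/mol with zero-point energy: a correction of -1.7 kcal/mol. Four in five of 96 counted reactions of the class show a correction from -1.8 kcal/mol to -1.4 kcal/mol, median -1.6 kcal/mol. For a further reaction of the class: its electronic barrier less 1.6 kcal/mol, margin 0.2 kcal/mol: enough in at least four of five counted reactions. Here: 20.3 kcal/mol less 1.6 kcal/mol leaves 18.7 kcal/mol, against 18.6 kcal/mol computed: 0.1 kcal/mol apart, inside the margin.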